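`CCC/[C:7](C)=[S+:3]/[O-:6].CC(C)[C:5]#[CH:9]>>CCC[C@@:7]1(C)[S:3][O:6][CH:9]=[C:5]1C(C)C`

`CCC/[C:7](C)=[S+:3]/[O-:6].c1csc([C:5]#[CH:9])c1>>CCC[C@@:7]1(C)[S:3][O:6][CH:9]=[C:5]1c1cccs1`

The two reactions shown share their class: either one, taken from left to right as drawn, is a 1,3-dipolar cycloaddition of a sulfine (a thiocarbonyl oxide) to an alkyne.

A single group changes between the two reactions: the isopropyl member has an isopropyl group on C5, and the 2-thienyl member has a 2-thienyl group there, a five-membered ring of four carbons and one sulfur, joined to C5 through the ring carbon next to that sulfur. On the left-hand side of each reaction stand two molecules. One is the same sulfine in both members: C7 carries a methyl and a propyl group and is double-bonded to S3, which bears a positive formal charge and is bonded to O6, which bears a negative one. The other is a terminal alkyne with a triple bond between C5 and C9. On the right-hand side of each stands one molecule, a five-membered ring of C7, S3, O6, C9 and C5. Two bonds are new on this side, C7-C5 and O6-C9. No bond breaks as drawn: C7-S3 drops to a single bond, C5-C9 drops to a double bond, and the formal charges on S3 and O6 are gone. The varied group sits directly on C5, an atom whose bonds change: on the left-hand side on the alkyne carbon, on the right-hand side on the ring carbon bonded to C7.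

At neither level is a structure relaxed again: reactants and products stand as optimised at B3LYP-D3(BJ)/def2-SVP; gas phase and electronic energy are common to the four reaction energies; for both members the reaction energy is taken between the separate, relaxed molecules of the two sides, right-hand side less left-hand side; lower means more negative or less positive, and a lower member is named only where the two differ by more than 1.0 kcal/mol.

At B3LYP-D3(BJ)/def2-SVP the reaction energy of the isopropyl member is -56.7 kcal/mol and that of the 2-thienyl member -59.3 kcal/mol: the 2-thienyl member is lower in reaction energy by 2.6 kcal/mol.

The isopropyl member has a reaction energy of -45.3 kcal/mol at ωB97M-V/def2-TZVP, the 2-thienyl member one of -47.8 kcal/mol; the difference comes to 2.5 kcal/mol, and the lower value belongs to the 2-thienyl member.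

Run the 2-thienyl member's reaction forwards and the isopropyl member's backwards, on paper: the energy of that exchange is the 2-thienyl member's reaction energy less the isopropyl member's.

The isopropyl member's reaction energy shifts by +11.4 kcal/mol between B3LYP-D3(BJ)/def2-SVP and ωB97M-V/def2-TZVP; the 2-thienyl member's shifts by +11.5 kcal/mol; that takes the difference from -2.6 kcal/mol to -2.5 kcal/mol: a change of 0.1 kcal/mol.

For 566 pairs from 461 reactions of the class, the median sizes are 11.6 kcal/mol for the shift of a reaction energy and 0.6 kcal/mol for the change of a difference; in eight pairs out of ten the change stays at 1.8 kcal/mol or less; ranking is possible at B3LYP-D3(BJ)/def2-SVP for 435 pairs: at ωB97M-V/def2-TZVP the ranking comes out the same in 374, opposite in none, too close to call in 61; that count includes this pair.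

For a pair of the class that was not counted, the difference at B3LYP-D3(BJ)/def2-SVP serves as the estimate at ωB97M-V/def2-TZVP, to within 1.8 kcal/mol eight times out of ten; in 374 of the 435 ranked pairs the lower member stays the same; one reaction energy alone shifts by 11.6 kcal/mol in the median, at least double the 0.6 kcal/mol of a difference; the 1.8 kcal/mol reflects how the differences scatter, not how accurate either level is.

Held against that rule, this pair's difference changes by 0.1 kcal/mol, within the rule's 1.8 kcal/mol; the ranking is the same both times: the 2-thienyl member lies lower at B3LYP-D3(BJ)/def2-SVP and at ωB97M-V/def2-TZVP.

How often such an estimate holds was counted on some computed cases of the class; for further cases it may hold less often.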